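Notes for later, on `C1CC1[N+:4](=[CH2:1])[O-:5].O=C(C(F)(F)F)[CH:8]=[CH2:6]>>O=C(C(F)(F)F)[C@@H:8]1[CH2:1][N:4](C2CC2)[O:5][CH2:6]1`: two bonds have to be made, C1-C8 and O5-C6, and nothing is drawn as breaking outright, while C1-N4 and C8-C6 each drop to a single bond. The step drawn here, read from left to right, is a 1,3-dipolar cycloaddition of a nitrone to an alkene.

The nitrone is `C1CC1[N+:4](=[CH2:1])[O-:5]`. C1 is a methylene end with two hydrogens, double-bonded to N4. N4 has three neighbours: C1, O5 and a cyclopropyl ring attached through one of its carbons. N4 carries a formal plus charge and O5 a formal minus charge, and O5 has N4 as its one bonded neighbour. N4-O5 is drawn as a single bond on both sides of the arrow.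

The alkene partner is `O=C(C(F)(F)F)[CH:8]=[CH2:6]`, a vinyl ketone whose carbonyl carbon also bears a trifluoromethyl group. C6 is its methylene end, with two hydrogens. C8 carries one hydrogen and the trifluoroacetyl group. So the pairing as drawn is methylene end C1 to the acyl-bearing C8, and oxygen O5 to the methylene end C6.

The product is `O=C(C(F)(F)F)[C@@H:8]1[CH2:1][N:4](C2CC2)[O:5][CH2:6]1`. What is new in it is a saturated five-membered ring of three carbons, one nitrogen and one oxygen, with nitrogen and oxygen adjacent and no formal charge left on N4 or O5. N4 keeps its cyclopropyl ring, and C8 keeps the trifluoroacetyl group and is now a stereocentre, drawn as one configuration.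

The transition state of this step is endo, with the trifluoroacetyl carbonyl group s-cis to the reacting C8-C6 double bond, and there the reacting atoms form a ring of five atoms.

Gas phase, electronic energies, barriers from the complex of the two partners; the geometries come from B3LYP-D3(BJ)/def2-SVP. From the separated molecules this step's barrier at B3LYP-D3(BJ)/def2-SVP reads -1.6 kcal/mol: the minus sign means that the saddle point lies below them; they first bind to a complex 10.6 kcal/mol below them, and from that complex the barriers here are counted. The depth of the complex is no sharp number here: in a double-zeta basis close partners borrow each other's basis functions, and that lowers both the complex and the transition state by a few kcal/mol against the separated molecules. At B3LYP-D3(BJ)/def2-SVP this step's barrier is 9.0 kcal/mol, at ωB97M-V/def2-TZVP 10.2 kcal/mol: a move by +1.2 kcal/mol. Among the 386 steps of its class computed alike the median move is +2.8 kcal/mol; between +1.4 kcal/mol and +4.1 kcal/mol lie eight of ten: this step lies under the lower end of that span. A next step of this class computed alike: its barrier at B3LYP-D3(BJ)/def2-SVP plus the class's median, give or take 1.4 kcal/mol, is what to expect at ωB97M-V/def2-TZVP: it held in eight of ten or more of these steps. On this step itself 9.0 kcal/mol with the median added gives 11.8 kcal/mol, 1.6 kcal/mol from the 10.2 kcal/mol at ωB97M-V/def2-TZVP: outside that allowance; taken as it is, the barrier at B3LYP-D3(BJ)/def2-SVP misses that at ωB97M-V/def2-TZVP by 1.2 kcal/mol; this step is itself among the 386 steps counted.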